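The forecaster reasoned from the drawing `CC(=O)[C:10]([C:6](C)=[O:4])=[C:7]=[O:8].[CH:2]#[CH:5]>>CC(=O)[c:10]1[c:6](C)[o:4][cH:2][cH:5][c:7]1=[O:8]` that the four atoms O4, C6, C10 and C7 should act as one unit toward the triple bond of the second molecule. The step drawn here, read from left to right, is a [4+2] cycloaddition of an alpha-oxoketene with an alkyne to a 4H-pyran-4-one. Partner A is `CC(=O)[C:10](=[C:7]=[O:8])[C:6](C)=[O:4]`, which bears O4, C6, C7, O8 and C10, and partner B is `[CH:2]#[CH:5]`, which bears C2 and C5. In partner A, C10 carries two acetyl groups and the ketene carbon C7, and C7 is double-bonded to both C10 and O8. One acetyl group supplies C6 and O4, while the other stays outside the reacting unit. Two bonds form, C7-C5 and O4-C2. The product ring has six members, and in it C6 keeps its methyl group, C10 keeps the other acetyl group and C7 keeps O8 as a carbonyl oxygen.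

The forecaster judged the new ring to be strongly stabilized and concluded that the step should release a great deal of energy. The transition state should therefore lie early on the path. The forecaster regarded C7 as the electrophilic hot spot of the cumulene. Alkyne carbon C5 was expected to approach C7 along the ketene plane with little distortion, so C7-C5 should be the tighter contact. The forecaster thought O4 a poor nucleophile toward an unactivated alkyne carbon, and O4-C2 should stay long and loose at the saddle point. For the barrier, the forecaster reasoned that acetylene should be a weak partner, since it carries no activating group. It argued that the second acetyl group should lower the orbital of the four-atom unit and make that unit very reactive. Ring closure should help the step along, whereas loss of the triple bond and bending of the alkyne should cost energy. The forecaster weighed these factors and settled on one figure for the barrier.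

The calculation now takes over. What follows is electronic energy at B3LYP-D3(BJ)/def2-TZVP on geometries from B3LYP-D3(BJ)/def2-SVP in the gas phase wherever nothing else is named, with each barrier counted from the separated molecules. The saddle point has a single imaginary frequency of 459i cm-1. A first figure for the climb is a barrier of 15.0 kcal/mol in electronic energy above the separated molecules at B3LYP-D3(BJ)/def2-SVP in the gas phase. The climb then comes out as a barrier of 18.6 kcal/mol in electronic energy above the separated molecules at B3LYP-D3(BJ)/def2-TZVP//B3LYP-D3(BJ)/def2-SVP in the gas phase. The blind forecast of 25.0 kcal/mol for the barrier in electronic energy above the separated molecules at B3LYP-D3(BJ)/def2-TZVP//B3LYP-D3(BJ)/def2-SVP in the gas phase came out 6.4 kcal/mol too high. The whole step comes with a -53.7 kcal/mol reaction energy in electronic energy between the separate, relaxed molecules of the two sides at B3LYP-D3(BJ)/def2-TZVP//B3LYP-D3(BJ)/def2-SVP in the gas phase.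

Next comes the cost of reshaping the two partners. The electronic distortion energy of partner A at B3LYP-D3(BJ)/def2-SVP in the gas phase, 16.7 kcal/mol, is larger than that of partner B, 7.2 kcal/mol. Against that cost stands an electronic interaction energy of -8.8 kcal/mol between the two distorted partners at the transition state at B3LYP-D3(BJ)/def2-SVP in the gas phase. Among the frontier orbitals, the calculation has the LUMO of partner A at -2.0 eV at B3LYP-D3(BJ)/def2-SVP and the HOMO of partner B at -8.0 eV at B3LYP-D3(BJ)/def2-SVP. The gap from the HOMO of partner B to the LUMO of partner A at B3LYP-D3(BJ)/def2-SVP, 5.9 eV, is smaller than the gap from the HOMO of partner A to the LUMO of partner B at B3LYP-D3(BJ)/def2-SVP, 8.2 eV.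

The geometry of the saddle point comes next, bond by bond. The optimised structure has C7-C5 at 2.05 Å at the transition state. The forecast of 2.10 Å for C7-C5 came out 0.05 Å too long, which counts as a hit. The second new contact stands at O4-C2 at 2.18 Å. The forecast of 2.50 Å for O4-C2 came out 0.32 Å too long. The path closes with C7-C5 at 1.47 Å at the product end of the path and O4-C2 at 1.35 Å.

How far have the bonds come at the saddle point? By bond order is meant the Wiberg bond order in the IAO basis, by charge the IAO charge, at B3LYP-D3(BJ)/def2-SVP. The bond order of C7-C5 at the transition state, 0.35, is larger than that of O4-C2, 0.19. Of the stretching of the two forming bonds in the imaginary mode, C7-C5 makes up 73%. C7-C5 has covered 32% of the way to its product bond order at the transition state, and O4-C2 has covered 16% of the way to its product bond order. The two forming bonds have made 24% of their change in bond order on average. The blind forecast that the transition state would be early holds: the transition state is early.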